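The bonds come first, and here is the reaction: `C1C[N:4](C[C@H]([C@@H]1c1ccccc1)CO)Cc1ccccc1.[CH3:3][Cl:2]>>OC[C@@H]1C[N@@+:4](Cc2ccccc2)([CH3:3])CC[C@H]1c1ccccc1.[Cl-:2]`. N4-C3 forms. C3-Cl2 breaks. The step is a halide displacement at carbon by a tertiary amine. Now I read the drawing. In the reactant N4 is neutral and carries three carbons: the benzyl carbon and two ring carbons. The ring of the substrate has six atoms. C3 is the methyl carbon of the chloromethane, bonded to Cl2. In the product N4 carries four carbons and a positive charge, and Cl2 stands alone as chloride.

Two things are open. How high is the barrier at this one saddle point? And does that one saddle point carry several numbers, depending on the kind of energy and on the zero?

I need an energy now. I fix my terms: the zero is the separated molecules, in gas-phase electronic energy, save where noted. A neural network potential named OrbMol v2 supplied both geometries and energies. For this step the calculation finds a barrier that comes to 25.9 kcal/mol above the isolated molecules, in electronic energy. I take that as my bare figure. One initial conformer lies behind the barrier.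

Next I turn to free energy. Treating low modes after Grimme means giving each vibration an entropy between that of a harmonic oscillator and that of a free rotor, nearer the rotor the softer the vibration, while zero-point energy and enthalpy stay harmonic. Free energy (298 K and 1 atm, low modes treated after Grimme) instead of electronic energy raises the barrier from the separate molecules by 12.7 kcal/mol. The free-energy figure is a barrier that comes to 38.6 kcal/mol above the separate molecules, in free energy.

I hold on to both figures and ask about the zero. The separate molecules are one zero. The two partners as one pair are another. Back in electronic energy, I write down a barrier that comes to 29.0 kcal/mol above the two partners' complex, in electronic energy. Counting from the complex of the two partners instead of the separated molecules adds 3.1 kcal/mol to the electronic barrier. In free energy, I write down a barrier that comes to 31.9 kcal/mol above the complex of both partners, in free energy. The potential imitates ωB97M-V in def2-TZVPD.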